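`CO[C@@:7]1(C2CC2)[CH:3]=[CH:8][C:4]1=O`

Start at C7 in `CO[C@@:7]1(C2CC2)[CH:3]=[CH:8][C:4]1=O`: it carries a methoxy group and a cyclopropyl group, and its other two bonds go to the ring atoms C3 and C4. That makes four different substituents, so C7 is a stereocentre, and the drawing fixes its configuration. Next to it, C4 is the carbonyl carbon, with its oxygen outside the ring. C3 and C8 are the alkene carbons, each with one hydrogen. Going round the ring: C7, C3, C8, C4, back to C7. The ring has four atoms, and it holds one carbon-carbon double bond next to the ketone carbonyl.

One molecule goes to one molecule here, with nothing added and nothing lost. The ring opens between the carbonyl carbon and the carbon with the two groups: C4-C7 breaks. No new bond forms between atoms that were apart. The other three ring bonds stay and change order: C3-C7 rises to a double bond, C8-C3 drops to a single bond, and C4-C8 rises to a double bond.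

The product `CO/[C:7](=[CH:3]\[CH:8]=[C:4]=O)C1CC1` is an open chain of the same atoms, running C7, C3, C8, C4, oxygen. The methoxy group and the cyclopropyl group both stay on C7, and the cyclopropyl ring stays intact. C3 and C8 keep their hydrogens. C4 keeps its oxygen and now stands at the end of the chain between two cumulated double bonds. C7 now has three substituents and is an alkene carbon. The geometry moves to the alkene at C7: as drawn, the methoxy group is on the same side as the chain that continues through C8.

A card of this reaction's class is counted over 35 reactions that we have computed ourselves, each with a path that joins its two ends; each is, as drawn, an electrocyclic ring opening of a cyclobutenone to a vinylketene; all of them are computed here along the path that forms the new stereogenic double bond in the (Z) form, start from a cyclobutenone with a group at position 4, and have an alkyl group as their varied group. The level is ωB97M-V/def2-TZVP//B3LYP-D3(BJ)/def2-SVP in the gas phase, the energies are electronic, and a barrier counts from the minimum at the reactant end of the path. Eight of ten barriers of the card lie between 25.5 kcal/mol and 37.3 kcal/mol; the median is 31.8 kcal/mol. Tried on its own members, each left out in turn, the median of the others misses the calculated barrier by 3.9 kcal/mol on the mean; 34% of these estimates lie within two kcal/mol. The card's estimate for this reaction, made without it, comes to 31.6 kcal/mol. Its calculated barrier is 35.1 kcal/mol. Against the card's middle eight tenths this barrier lies inside the span. The estimate came out 3.5 kcal/mol too low, a miss about as large as the card's mean error of 3.9 kcal/mol. At the saddle point, for C4-C7 the card's middle eight tenths run from 2.10 Å to 2.17 Å, the card's estimate is 2.12 Å, the calculated length 2.11 Å. By how far its bonds have changed, this is a central transition state.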